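Student: In `Cc1cnn(C)c1`, how high is the climb for moving the ring hydrogen from carbon onto the neighbouring nitrogen, and where on the way does the top come?

Tutor: Look at the drawing with its labels, `Cc1c[n:2][n:4](C)[cH:5]1`. The ring has five members. N4 carries a methyl group and is bonded in the ring to N2 on one side and to C5 on the other. C5 carries H5. A second methyl group sits on a ring carbon next to C5, away from the nitrogens. In the product, `CC1=[C-:5][NH+:4](C)[N:2]=C1`, the former H5 stands on N4, which now has a formal positive charge, and C5 has a formal negative charge. So N4-H5 forms and C5-H5 breaks, and nothing else in the connectivity changes. H5, C5 and N4 make up a ring of three atoms at the transition state.

What would one expect from the structures alone? The forecaster reasoned that the hydrogen would have to pass through a tight triangle between two atoms already bonded to each other. It reasoned that N4 would have no free lone pair to offer, since the methyl group was thought to occupy that site. The forecaster judged that the negative carbon would get only weak support from its neighbours, so the product should lie high above the reactant. From that the forecaster concluded that the transition state would be late. The forecaster pictured one continuous motion of the hydrogen, so the path should run in one stage. It thought that C5-H5 would change before N4-H5, as the hydrogen would lean over toward the nitrogen. For the barrier it guessed a value that it thought usual for shifts of this kind.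

Two conventions are needed now. On the energies, barriers are counted from the minimum at the reactant end of the path; unless something else is named they are given in electronic energy, in the gas phase, at B3LYP-D3(BJ)/def2-SVP. On the bonds, by bond order is meant the Wiberg bond order in the IAO basis.

Now walk along the path and keep your eye on H5 and its two partners. At a point on the way up, 20% into the stretch of the path in which the bonds change, the electronic energy at B3LYP-D3(BJ)/def2-SVP in the gas phase stands at 69.3 kcal/mol above the minimum at the reactant end of the path; N4-H5 is 1.51 Å long (bond order 0.11), C5-H5 is 1.19 Å long (0.79). Next, look for the place where the energy reaches its top and read the same two bonds there: 57% into that stretch the energy stands at 89.4 kcal/mol; N4-H5 is 1.19 Å long (bond order 0.50), C5-H5 is 1.40 Å long (0.35). This is the saddle point, for the transition state comes at 57% of the stretch of the path in which the bonds change. As to how the two bonds stand against each other there, C5-H5 and N4-H5 are about equally far along at the transition state.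

On the position of the top, the blind forecast that the transition state would be late holds: judged by how far the bond changes have come, the transition state is late. On the form of the path, the forecast that the path would run in one stage holds: the path runs in one stage. On the sequence, the forecast that C5-H5 would change before N4-H5 along the path stays open: the calculation does not settle it.

That leaves your question about the height. The calculation gives a barrier of 89.4 kcal/mol in electronic energy above the minimum at the reactant end of the path at B3LYP-D3(BJ)/def2-SVP in the gas phase. With the energy taken again on the same geometries, the calculation gives a barrier of 85.5 kcal/mol in electronic energy above the minimum at the reactant end of the path at ωB97M-V/def2-TZVP//B3LYP-D3(BJ)/def2-SVP in the gas phase. Against the path's own value, the blind forecast of 66.0 kcal/mol for the barrier in electronic energy above the minimum at the reactant end of the path at B3LYP-D3(BJ)/def2-SVP in the gas phase came out 23.4 kcal/mol too low.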